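Start with the drawing: `O=c1o[cH:5][cH:1][cH:8][c:6]1C(F)(F)F.FC(F)[C:2]#[CH:4]>>O=C1O[C@H:5]2[CH:1]=[CH:8][C@:6]1(C(F)(F)F)[CH:4]=[C:2]2C(F)F`. The ring partner `O=c1o[cH:5][cH:1][cH:8][c:6]1C(F)(F)F` meets the alkyne `[CH:4]#[C:2]C(F)F`, which bears a difluoromethyl group on C2. Two bonds form, C6-C4 and C5-C2, and as drawn C8-C1 rises to a double bond, C2-C4 drops from a triple to a double bond, and C5-C1 and C6-C8 drop to single bonds. C5 carries only a hydrogen, while C6 carries the trifluoromethyl group. In the second member, `O=c1occcc1F`, the same carbon carries a fluorine and everything else stays as drawn. The group that varies therefore sits directly on an atom that gains a bond.

The forecaster reasoned that the difluoromethyl group would leave the alkyne short of electrons and that the ring would have to donate into it. A fluorine on C6 was thought to withdraw through the sigma framework and give some back through its lone pairs. The forecaster expected fluorine to leave the approach of C4 open. The forecaster thought fluorine would sit comfortably on a tetrahedral C6. The forecaster reasoned that a trifluoromethyl group would only withdraw and would weaken the donation into the alkyne. That group should also get in the way of C4 as C6 turns tetrahedral. The forecaster expected both effects to give the fluoro member the lower barrier and guessed a size for the gap.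

The level is ωB97M-V/def2-TZVP//B3LYP-D3(BJ)/def2-SVP in the gas phase and the energies are given in electronic energy, unless something else is named; a barrier is counted from the separated molecules. The blind forecast that the fluoro member would have the lower barrier holds: the barrier in electronic energy above the separated molecules at ωB97M-V/def2-TZVP//B3LYP-D3(BJ)/def2-SVP in the gas phase for the fluoro member, 18.3 kcal/mol, is lower than that for the trifluoromethyl member, 19.7 kcal/mol. In the calculation, the barrier in electronic energy above the separated molecules at ωB97M-V/def2-TZVP//B3LYP-D3(BJ)/def2-SVP in the gas phase of the fluoro member lies 1.4 kcal/mol below that of the trifluoromethyl member. On the size of that gap, the blind forecast of 2.0 kcal/mol for the gap by which the fluoro member would lie below the other, both barriers taken in electronic energy above the separated molecules at ωB97M-V/def2-TZVP//B3LYP-D3(BJ)/def2-SVP in the gas phase, came out 0.6 kcal/mol too large, which counts as a hit.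

The natural bond to ask about is C6-C4, which closes on the carbon carrying the group. C6-C4 at the transition state of the fluoro member, 2.24 Å, is shorter than that bond at the transition state of the trifluoromethyl member, 2.28 Å. Inside one member, C6-C4 at the transition state of the trifluoromethyl member, 2.28 Å, is longer than C5-C2, 2.18 Å. On the other ring, C6-C4 at the transition state of the fluoro member, 2.24 Å, and C5-C2, 2.21 Å, are about the same.

For how far each bond has come, bond orders are Wiberg bond orders in the IAO basis, at B3LYP-D3(BJ)/def2-SVP. C5-C2 and C6-C4 are about equally far along at the transition state of the trifluoromethyl member, and C5-C2 and C6-C4 are about equally far along at the transition state of the fluoro member. The transition state is early in both members. The two members are about the same in the mean share of their change in bond order that the two forming bonds have made and the synchronicity, all at the transition state.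

The step ends in the products `O=C1O[C@H]2C=C[C@]1(C(F)(F)F)C=C2C(F)F` and `O=C1O[C@H]2C=C[C@]1(F)C=C2C(F)F`, and the reaction energy in electronic energy between the separate, relaxed molecules of the two sides at ωB97M-V/def2-TZVP//B3LYP-D3(BJ)/def2-SVP in the gas phase for the trifluoromethyl member, -44.7 kcal/mol, and that for the fluoro member, -45.1 kcal/mol, are about the same. For comparison, the barrier in electronic energy above the separated molecules at B3LYP-D3(BJ)/def2-SVP in the gas phase for the trifluoromethyl member, 14.9 kcal/mol, and that for the fluoro member, 14.0 kcal/mol, are about the same.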